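Bonds to make and break in `CO[C:11]1=[C:4](C)[C@H:6]2[C:5](=O)[O:1][C@@H:3]1[CH:8]=[C:9]2C(F)(F)F>>O=[C:5]=[O:1].CO[c:11]1[cH:3][cH:8][c:9](C(F)(F)F)[cH:6][c:4]1C`: C6-C5 and C3-O1 are the two that break, and no pair of atoms unbonded on the left gets joined on the right. The step drawn here, read from left to right, is a retro-Diels-Alder loss of carbon dioxide from the bicyclic adduct of a 2-pyrone and an alkyne.

Left side, one molecule: a six-membered carbon ring with two double bonds, spanned across opposite positions by a lactone bridge. In labels, the carbon ring runs C3, C11, C4, C6, C9, C8, and the bridge runs from C6 through the carbonyl carbon C5 and the ring oxygen O1 to C3. C3 and C6 are the bridgeheads: each carries one hydrogen and each is drawn as a stereocentre. C5 carries the carbonyl oxygen. C4-C11 is one of the double bonds, with a methoxy group on C11 and a methyl group on C4. C9-C8 is the other, with the trifluoromethyl group on C9 and a hydrogen on C8.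

Right side, two molecules. Carbon dioxide holds C5 and O1: O1-C5 rises to a double bond, and C5 has two oxygens as its only partners. The other product is a trisubstituted benzene whose ring is made of the six carbons of the old carbon ring. C6-C9, C6-C4, C8-C3 and C3-C11, single bonds on the left, gain double-bond character, and C9-C8 and C4-C11 give up their drawn double bonds to become ring bonds of the benzene. C3 and C6 end as ring carbons bearing hydrogen, and the products have no stereocentre.

One set of geometries, optimised at B3LYP-D3(BJ)/def2-SVP, serves both levels; all energies are electronic energies in the gas phase; a reaction energy is the difference between the separate, relaxed molecules of the two sides. This step's reaction energy reads -56.4 kcal/mol at B3LYP/def2-SVP and -50.7 kcal/mol at B3LYP-D3(BJ)/def2-SVP: the reaction energy shifts by +5.7 kcal/mol. For this class (367 counted steps), the median shift is +5.7 kcal/mol and eight of ten fall between +5.4 kcal/mol and +6.4 kcal/mol; this step is among those counted and lies inside that span. On a further step of the class, add 5.7 kcal/mol to its reaction energy at B3LYP/def2-SVP to estimate the one at B3LYP-D3(BJ)/def2-SVP, with a margin of 0.7 kcal/mol (how far the span above reaches from its median); it is the shift's spread that the margin measures: how near either level comes to the true value is another matter. Worked on this step, -56.4 kcal/mol plus 5.7 kcal/mol makes -50.7 kcal/mol: the value at B3LYP-D3(BJ)/def2-SVP, to the tenth.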